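Notes to self on a forecast made from the drawn structures alone, then checked against the calculation. The forecaster thought at once of a formal addition of one double bond across another. It reasoned that the two new bonds would not close evenly. The forecaster pictured the step as a nucleophilic attack that the rest of the ring closure would have to catch up with.

What the drawing shows: `O[CH:2]=[O:8].[H]/[N:9]=[N:3]/N>>N[N:3]1[O:8][CH:2](O)[NH:9]1`. The carbonyl carbon C2 bears a hydroxyl group and a hydrogen, and O8 is the carbonyl oxygen. N9 bears a hydrogen, and N3 bears the amino group. N9-C2 forms and N3-O8 forms, so a four-membered ring closes in the product. For naming, partner A is `[O:8]=[CH:2]O`, which bears C2 and O8, and partner B is `[H]/[N:9]=[N:3]/N`, which bears N3 and N9.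

Now the forecaster's route to its guesses. The forecaster reasoned that the lone pair on N9 would attack C2. It thought the hydroxyl group on C2 would sharpen the carbon as a target, but it thought that the same oxygen would give density back, so that the attack should be hard. The forecaster argued that the amino group on N3 would push density through to N9 and help the attack. On the lengths, the forecaster expected the bond from N9 to C2 to be the more developed of the two at the saddle point. It reasoned that O8 would bond to N3 only after negative charge had collected on the oxygen, so that this contact should still be the longer one. On the energy, the forecaster argued that two strong pi bonds would be traded for two weaker sigma bonds in a small ring. From that it expected a costly climb. It also expected a saddle point lying toward the product side of the path.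

Over to the calculation, geometry first. The reacting atoms form a ring of four atoms at the saddle point. The optimised saddle point has N9-C2 measuring 1.53 Å at the transition state. For that carbon-nitrogen contact, the forecast of 1.65 Å for N9-C2 was 0.12 Å too long, which counts as a hit. For reference, the ring as finished shows N9-C2 measuring 1.47 Å at the product end of the path. The other closing contact appears as N3-O8 measuring 2.08 Å at the transition state. The forecast of 1.95 Å for N3-O8 was 0.13 Å too short, which counts as a hit. At the far end the same pair of atoms shows N3-O8 measuring 1.55 Å at the product end of the path.

Next question: how far have the bonds come? A convention to fix beforehand: bond orders are Wiberg bond orders in the IAO basis, at B3LYP-D3(BJ)/def2-SVP. By that measure the bond order of N3-O8 at the transition state, 0.33, is smaller than that of N9-C2, 0.83. The two old double bonds are worth a look as well: the calculation finds C2-O8 with a bond order of 1.15 at the transition state and N3-N9 with a bond order of 1.11. In terms of progress, N9-C2 has made 87% of its change in bond order, and N3-O8 has made 40% of its change in bond order. As a mean, the two forming bonds have made 63% of their change in bond order on average. Concerning where the saddle point sits on the path, the blind forecast that the transition state would be late holds: this is a late transition state.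

Then what the climb is made of. Convention for the energies: the level is M06-2X/def2-TZVP//B3LYP-D3(BJ)/def2-SVP in the gas phase and the energies are given in electronic energy, unless something else is named; a barrier is counted from the separated molecules. Splitting the climb into the deformation of each partner and what passes between them, the 38.4 kcal/mol of electronic energy to distort partner A, the 17.3 kcal/mol of electronic energy to distort partner B and the electronic interaction energy of 2.3 kcal/mol between them add up to the barrier of 58.0 kcal/mol in electronic energy above the separated molecules at B3LYP-D3(BJ)/def2-SVP in the gas phase. That was the level of the geometry. With the energy refined on the same geometry, the step comes with a 62.4 kcal/mol barrier in electronic energy above the separated molecules at M06-2X/def2-TZVP//B3LYP-D3(BJ)/def2-SVP in the gas phase. Against that figure, the blind forecast of 38.0 kcal/mol for the barrier in electronic energy above the separated molecules at M06-2X/def2-TZVP//B3LYP-D3(BJ)/def2-SVP in the gas phase was 24.4 kcal/mol too low.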